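The forecaster could see the drawn structures, the list of bonds that change, the level of theory and the medium; no energy, no length and no bond order of the calculation was at hand. The reactant `[CH:3]#[C:9][C:4](=O)[C@H:7]1C[NH:1]1` is an aziridine whose ring carbon C7 carries a carbonyl carbon, C4, and C4 in turn carries an ethynyl group made of C9 and the terminal carbon C3. The ring nitrogen N1 bears the hydrogen H1. The products are the three-membered imine `[CH:7]1=[N:1]C1` and the cumulated chain `[CH2:3]=[C:9]=[C:4]=O`. To get from one side to the other, N1-H1 breaks, C3-H1 forms and C4-C7 breaks. In the drawn structures C7-N1 rises to a double bond, C4-C9 rises to a double bond and C3-C9 drops from a triple to a double bond. The six atoms H1, N1, C7, C4, C9 and C3 close the ring of the transition state, so the hydrogen travels across a six-membered array while the molecule splits into two fragments.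

The forecaster reasoned that C3 would be a poor place to receive a hydrogen, because a linear carbon should have to bend as the new bond forms. It reasoned that both fragments would be costly to make, the one with a double bond inside a three-membered ring and the other as a cumulated chain. The forecaster argued that cutting a carbon-carbon single bond in a fragmentation of this kind should be demanding even with ordinary products. From this the forecaster concluded that the transition state should lie toward the product side, and that the barrier should be set accordingly. The forecaster thought that the carbonyl group and the rehybridizing nitrogen might help, but that neither would be enough to move the transition state toward the reactant. For the geometry it expected the new bond to C3 to be already fairly short, and it expected the bond from N1 to H1 to be stretched beyond its normal length.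

The geometry comes before the energies. The calculation places N1-H1 at 1.02 Å at the reactant end of the path and C4-C7 at 1.50 Å. At the saddle point the calculation gives lengths of 1.23 Å for C3-H1 and 1.46 Å for N1-H1 and 1.96 Å for C4-C7 at the transition state. On the other side of the path the calculation gives C3-H1 at 1.10 Å at the product end of the path. How far has each bond changed at the saddle point? For this question, the charges are IAO charges and the bond orders are of Wiberg's kind, in the IAO basis, at B3LYP-D3(BJ)/def2-SVP. The calculation gives a C3-H1 bond order of 0.60 at the transition state, an N1-H1 bond order of 0.32 and a C4-C7 bond order of 0.42. In terms of progress, the three forming and breaking bonds have made 64% of their change in bond order on average. For the two bonds to the hydrogen, at the transition state, N1-H1 and C3-H1 are about equally far along. As for the course of the reaction, the path has a single stage.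

The energies need a convention: energies are given in electronic energy at M06-2X/def2-TZVP//B3LYP-D3(BJ)/def2-SVP in the gas phase, unless something else is named, and a barrier is counted from the minimum at the reactant end of the path. For the climb the calculation gives a barrier of 57.7 kcal/mol in electronic energy above the minimum at the reactant end of the path at M06-2X/def2-TZVP//B3LYP-D3(BJ)/def2-SVP in the gas phase. For the whole step it gives a reaction energy of 35.4 kcal/mol in electronic energy between the minima at the two ends of the path at M06-2X/def2-TZVP//B3LYP-D3(BJ)/def2-SVP in the gas phase.

The verdicts can then be taken guess by guess. On the energy, the blind forecast of 50.0 kcal/mol for the barrier in electronic energy above the minimum at the reactant end of the path at M06-2X/def2-TZVP//B3LYP-D3(BJ)/def2-SVP in the gas phase came out 7.7 kcal/mol too low. On the place of the saddle point along the path, the blind forecast that the transition state would be late holds: this is a late transition state. On the bond that receives the hydrogen, the blind forecast of 1.40 Å for C3-H1 at the transition state came out 0.17 Å too long. On the bond that gives it up, the forecast of 1.30 Å for N1-H1 came out 0.16 Å too short.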